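To get from left to right in `[CH:7]#[N+:9][S-:6].CC(C)C(=O)[CH:3]=[CH2:1]>>CC(C)C(=O)[C@@H:3]1[CH:7]=[N:9][S:6][CH2:1]1`, two bonds have to be made, C7-C3 and S6-C1. No bond has to be cut completely. C3-C1 drops to a single bond, and C7-N9 is drawn triple on the left and double on the right. The product `CC(C)C(=O)[C@@H]1C=NSC1` carries a five-membered ring.

As drawn, from left to right, this step is a 1,3-dipolar cycloaddition of a nitrile sulfide to an alkene.

A chemist planning this reaction wants one number for the climb. How high is it? Which kind of energy does that number belong to, and from which starting point is it counted?

What follows is electronic energy at ωB97M-V/def2-TZVP on geometries from B3LYP-D3(BJ)/def2-SVP in the gas phase wherever nothing else is named, with each barrier counted from the separated molecules. For the bare step the calculation arrives at a barrier of 3.8 kcal/mol in electronic energy above the separated molecules at ωB97M-V/def2-TZVP//B3LYP-D3(BJ)/def2-SVP in the gas phase. The first correction leaves the step with a barrier of 5.3 kcal/mol in electronic energy with zero-point energy above the separated molecules at ωB97M-V/def2-TZVP//B3LYP-D3(BJ)/def2-SVP in the gas phase. Then comes a barrier of 4.4 kcal/mol in enthalpy above the separated molecules at ωB97M-V/def2-TZVP//B3LYP-D3(BJ)/def2-SVP in the gas phase.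

The free energy of activation is the free-energy gap between the saddle point and the starting point, the quantity that enters the rate of a step. The plain harmonic version is a barrier of 16.3 kcal/mol in free energy (harmonic, 1 atm) above the separated molecules at ωB97M-V/def2-TZVP//B3LYP-D3(BJ)/def2-SVP in the gas phase. The other low-mode treatment brings a barrier of 16.9 kcal/mol in free energy (low modes after Grimme, 1 atm) above the separated molecules at ωB97M-V/def2-TZVP//B3LYP-D3(BJ)/def2-SVP in the gas phase. Changing the standard state brings a barrier of 14.4 kcal/mol in free energy (harmonic, 1 M) above the separated molecules at ωB97M-V/def2-TZVP//B3LYP-D3(BJ)/def2-SVP in the gas phase, and with both changes in place the step has a barrier of 15.0 kcal/mol in free energy (low modes after Grimme, 1 M) above the separated molecules at ωB97M-V/def2-TZVP//B3LYP-D3(BJ)/def2-SVP in the gas phase.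

Now the starting point. A second count of the same saddle point reaches a barrier of 10.3 kcal/mol in electronic energy above the complex of the two partners at ωB97M-V/def2-TZVP//B3LYP-D3(BJ)/def2-SVP in the gas phase. The same zero carries a barrier of 13.0 kcal/mol in free energy (harmonic, 1 M) above the complex of the two partners at ωB97M-V/def2-TZVP//B3LYP-D3(BJ)/def2-SVP in the gas phase.

What gap separates the two zeros at the level of the geometries? Counted from the complex of the two partners the barrier in electronic energy at B3LYP-D3(BJ)/def2-SVP in the gas phase is 7.8 kcal/mol higher than counted from the separated molecules. Keep basis-set superposition in mind: with a double-zeta basis, partners that sit close use each other's basis functions, so the complex and the saddle point both come out a few kcal/mol too low relative to the separated molecules.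

Where does the step lead? The path shows a -36.4 kcal/mol reaction energy in electronic energy between the minima at the two ends of the path at B3LYP-D3(BJ)/def2-SVP in the gas phase. It also shows a -44.9 kcal/mol reaction energy in electronic energy between the minima at the two ends of the path at ωB97M-V/def2-TZVP//B3LYP-D3(BJ)/def2-SVP in the gas phase.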